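Question: how far does the barrier of this step differ from level to level when the saddle point is held fixed?

In the ring of `FC(F)[c:6]1nc[cH:9][n:5][n:7]1`, C6 carries the difluoromethyl group and is bonded to N7, C9 carries a hydrogen and is bonded to N5, and N5 is bonded to N7. In the alkyne `[CH:8]#[C:4]C(C)(C)C(C)=O`, C8 is the terminal carbon with its hydrogen, and C4 carries a carbon that bears two methyl groups and an acetyl group. The step as drawn is `FC(F)[c:6]1nc[cH:9][n:5][n:7]1.CC(=O)C(C)(C)[C:4]#[CH:8]>>CC(=O)C(C)(C)[c:4]1[cH:9]cn[c:6](C(F)F)[cH:8]1.[N:5]#[N:7]`. Across the arrow, C6-C8 and C9-C4 are new bonds, while C6-N7 and N5-C9 break. N5 and N7 leave as dinitrogen, and in the new ring C8 stands between C6, with its difluoromethyl group, and C4, with its side chain.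

The step drawn here, read from left to right, is a Diels-Alder reaction of a triazine or pyridazine with an alkyne in which dinitrogen leaves in the same kinetic step. From the saddle point the path followed at this level leads down to the aromatic ring and dinitrogen; at the bicyclic adduct's geometry, far below the saddle point, it crosses a nearly flat shelf, falling only a little, without stopping at a minimum: on this path cycloaddition and loss of dinitrogen are one step.

The saddle point and the minima on both sides were optimised at B3LYP-D3(BJ)/def2-SVP in the gas phase, and every other level is a single point on those structures. How high is the barrier at the geometry's own level? What does each other level do to it? And what reaction energy does each level give?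

For what comes next, energies are given in electronic energy at B3LYP-D3(BJ)/def2-SVP in the gas phase and a barrier is counted from the separated molecules, unless something else is named. The opening single point changes the basis set alone. With B3LYP-D3(BJ)/def2-SVP as the reference, B3LYP-D3(BJ)/def2-TZVP//B3LYP-D3(BJ)/def2-SVP gives a barrier, counted from the separated molecules, that is 5.6 kcal/mol higher, in electronic energy in the gas phase. The second keeps that basis set and changes the functional. With B3LYP-D3(BJ)/def2-SVP as the reference, ωB97M-V/def2-TZVP//B3LYP-D3(BJ)/def2-SVP gives a barrier, counted from the separated molecules, that is 5.5 kcal/mol higher, in electronic energy in the gas phase. The last two share a third functional, taken on the basis set of the geometry and then on the basis set of the two levels just named. With B3LYP-D3(BJ)/def2-SVP as the reference, ωB97X-D/def2-SVP//B3LYP-D3(BJ)/def2-SVP gives a barrier, counted from the separated molecules, that is 3.6 kcal/mol higher, in electronic energy in the gas phase. With B3LYP-D3(BJ)/def2-SVP as the reference, ωB97X-D/def2-TZVP//B3LYP-D3(BJ)/def2-SVP gives a barrier, counted from the separated molecules, that is 8.7 kcal/mol higher, in electronic energy in the gas phase.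

As for the height of the barrier, keeping the structures of the saddle point and of the minima on both sides as B3LYP-D3(BJ)/def2-SVP gave them, the barrier in electronic energy above the separated molecules in the gas phase is 13.7 kcal/mol at B3LYP-D3(BJ)/def2-SVP, 19.3 kcal/mol at B3LYP-D3(BJ)/def2-TZVP, 19.2 kcal/mol at ωB97M-V/def2-TZVP, 17.3 kcal/mol at ωB97X-D/def2-SVP and 22.4 kcal/mol at ωB97X-D/def2-TZVP.

Now the two sides of the step, each taken as its separate molecules. The starting value is a -102.5 kcal/mol reaction energy between the separate, relaxed molecules of the two sides, in electronic energy at B3LYP-D3(BJ)/def2-SVP in the gas phase. Single points on those minima give a -101.2 kcal/mol reaction energy between the separate, relaxed molecules of the two sides, in electronic energy at B3LYP-D3(BJ)/def2-TZVP//B3LYP-D3(BJ)/def2-SVP in the gas phase. Another single point gives a -104.3 kcal/mol reaction energy between the separate, relaxed molecules of the two sides, in electronic energy at ωB97M-V/def2-TZVP//B3LYP-D3(BJ)/def2-SVP in the gas phase. The series continues with a -104.8 kcal/mol reaction energy between the separate, relaxed molecules of the two sides, in electronic energy at ωB97X-D/def2-SVP//B3LYP-D3(BJ)/def2-SVP in the gas phase. It closes with a -103.6 kcal/mol reaction energy between the separate, relaxed molecules of the two sides, in electronic energy at ωB97X-D/def2-TZVP//B3LYP-D3(BJ)/def2-SVP in the gas phase.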